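What does it cost this bicyclic ketone to react as drawn, and what does the top of the path look like?

Good question, and it helps to start where the forecaster started. The forecaster saw the structures and the list of bonds that change, and it saw no number from the calculation: no energy, no length, no bond order. So let us look at the same drawing first, slowly, before any number comes in.

The reaction is `FC(F)(F)[C:1]1=[C:2](c2cccnc2)[C@@H:7]2CC[C@H:6]1[C:8]2=[O:3]>>[O+:3]#[C-:8].FC(F)(F)[C:1]1=[CH:6]CC[CH:7]=[C:2]1c1cccnc1`. As drawn, from left to right, this step is a cheletropic loss of carbon monoxide from a cyclic ketone to a diene.

Read the left side atom by atom. C1 and C2 are joined by a double bond. C1 carries the trifluoromethyl group and C2 carries the pyridyl ring. C1 is also bonded to C6, and C2 is bonded to C7. Two methylene carbons link C6 and C7 on one side. On the other side, the carbonyl carbon C8, double-bonded to O3, spans the same two atoms as a bridge. On the right side stands carbon monoxide, made of C8 and O3. The other product is a single six-membered carbon ring. Two bonds break, C7-C8 and C6-C8. C7-C2 rises to a double bond, C1-C6 rises to a double bond, C8-O3 rises to a triple bond, and C2-C1 drops to a single bond.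

With only that drawing, what might one say? The forecaster reasoned that the step should release a great deal of energy. It argued that the bicyclic frame should open and that a second conjugated double bond and a very stable small molecule should appear. The forecaster concluded that the transition state should be early, with both bridge bonds stretched only moderately. It judged that the barrier should be low. The forecaster reasoned that the unsymmetrical ring should make the two bridge bonds stretch unequally. It thought the pyridyl group should spread developing radical or allylic character better than the trifluoromethyl group, but it was mistaken to apply this to C7-C8, whose breaking leaves the pyridyl group on the middle carbon of the allyl unit, where it cannot spread that character. The forecaster expected C7-C8 to be the longer bond at the transition state and C6-C8 to stay somewhat shorter.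

Now let us go through the calculation, one question at a time. Take the shape of the path. The path has a single stage, and the saddle point on it has a single imaginary frequency of 478i cm-1.

The height of that saddle point is your first question. Energies are given in free energy (low modes after Grimme, 1 M) at ωB97X-D/def2-SVP//B3LYP-D3(BJ)/def2-SVP in the gas phase, unless something else is named, and a barrier is counted from the reactant at its lowest located minimum. The barrier in free energy (low modes after Grimme, 1 M) above the reactant at its lowest located minimum in the gas phase, always with the saddle point and the minima on both sides as optimised at B3LYP-D3(BJ)/def2-SVP, comes to 32.4 kcal/mol at B3LYP-D3(BJ)/def2-SVP, 33.6 kcal/mol at M06-2X/6-31G(d), 36.7 kcal/mol at PBE0-D3(BJ)/def2-TZVP, 35.0 kcal/mol at ωB97M-V/def2-TZVP and 39.8 kcal/mol at ωB97X-D/def2-SVP. The blind forecast of 16.0 kcal/mol for the barrier in free energy (low modes after Grimme, 1 M) above the reactant at its lowest located minimum at ωB97X-D/def2-SVP//B3LYP-D3(BJ)/def2-SVP in the gas phase was 23.8 kcal/mol too low.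

Next come the two bonds to the carbonyl carbon. The reactant has C7-C8 at 1.55 Å at the reactant end of the path and C6-C8 at 1.55 Å. The optimised saddle point has C7-C8 at 2.08 Å at the transition state. The forecast of 2.20 Å for C7-C8 was 0.12 Å too long, which counts as a hit. The partner bond comes in at C6-C8 at 2.12 Å. The forecast of 2.05 Å for C6-C8 was 0.07 Å too short, which counts as a hit. C6-C8 at the transition state, 2.12 Å, is longer than C7-C8, 2.08 Å.

Lengths are one measure, and bond orders give another. The bond orders are of Wiberg's kind, in the IAO basis and the charges are IAO charges, at B3LYP-D3(BJ)/def2-SVP. The bond order of C7-C8 at the transition state, 0.40, and that of C6-C8, 0.38, are about the same. Along the path C6-C8 and C7-C8 change together, and of the stretching of the two breaking bonds in the imaginary mode, C7-C8 makes up 54%. C6-C8 and C7-C8 are about equally far along at the transition state.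

What is happening in the rest of the molecule at that same point? The ring has a bond order of 1.35 for C7-C2 at the transition state, a bond order of 1.37 for C1-C6 and a bond order of 1.33 for C2-C1. The departing carbonyl group has a bond order of 2.25 for C8-O3. For the charge on its carbon, the calculation has C8 with a charge of 0.40 e at the reactant end of the path, and then C8 with a charge of 0.20 e at the transition state.

Your second question remains, the look of the top of the path as a whole. On average the two breaking bonds stand at 57% of their change in bond order. The blind forecast that the transition state would be early does not hold: this is a central transition state.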